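`CC(=O)[C@@H:2]1[C:3](=O)[O:8][C:7]1=C(C)C`

An acetyl group and one hydrogen sit on C2, and C7 carries an exocyclic double bond to a carbon bearing two methyl groups, in the reaction `CC(=O)[C@@H:2]1[C:3](=O)[O:8][C:7]1=C(C)C>>CC(=O)[CH:2]=[C:7]=C(C)C.O=[C:3]=[O:8]`. The step drawn here, read from left to right, is a loss of carbon dioxide from a 4-alkylidene beta-lactone to an allene. The reactant holds a four-membered ring of C2, C3, O8 and C7: C3 is the carbonyl carbon of the cyclic ester, and O8 is the ring oxygen that links C3 to C7. C2 is the one stereocentre drawn in the reactant, and it stands between C3 and the acetyl carbon. Two ring bonds break, C2-C3 and O8-C7. C3 departs with O8 and its carbonyl oxygen as carbon dioxide, in which C3-O8 rises to a double bond. C2-C7 also rises to a double bond, and C7 becomes the central carbon of the allene, doubly bonded to C2 and to the carbon bearing the two methyl groups. The allene has no stereocentre as drawn. The structures are the gas-phase ones throughout, and a solvent model is laid on them in single-point calculations; one level serves throughout, B3LYP-D3(BJ)/def2-SVP, and the energies are electronic; as its zero a barrier has the reactant at its lowest located minimum. For this step a barrier of 40.4 kcal/mol in the gas phase stands beside one of 39.0 kcal/mol in a conductor-like polarizable continuum model of acetonitrile; the shift with the change of medium is -1.4 kcal/mol. In the class as counted, 60 steps, the median of the shifts is -2.1 kcal/mol, and -3.6 kcal/mol to -0.5 kcal/mol is the span of eight in ten; this step belongs to those counted and lies within that span. When a further step of the class is taken up, the class's rule gives that step's barrier in the conductor-like model of acetonitrile as the one in the gas phase less 2.1 kcal/mol; the margin that goes with the estimate is 1.6 kcal/mol, the span's greatest distance from the median; what the margin covers is the shift's spread among the counted steps, not a model's error; more than half of the median shift is margin here (1.6 kcal/mol of 2.1 kcal/mol): the direction carries to a further step, the size much less so. Carried out on this step, the rule gives 40.4 kcal/mol less 2.1 kcal/mol, that is 38.3 kcal/mol; the calculation in the conductor-like model of acetonitrile gives 39.0 kcal/mol; the two lie 0.7 kcal/mol apart, inside the margin; the barrier in the gas phase, left as it is, lies 1.4 kcal/mol from the value computed in the conductor-like model of acetonitrile.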